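Let us put both on the board and take our time. The first reaction is `O=[C:10]1[CH2:8]C[C@@H:2]1O>>O=[C:10]=[CH:8]C[CH2:2]O`, and the second reaction is `O=[C:4]1C[C:5](O)=[N:3][O:11]1>>O=[C:4]1C[C:5]2(O)[N:3]1[O:11]2`. How close do the barriers of the hydroxycyclobutanone opening to a ketene and of the five-membered nitrogen-oxygen ring contracting to a fused bicycle lie to each other, in electronic energy and again in free energy?

We begin with the first reaction and read its reactant, `O=[C:10]1[CH2:8]C[C@@H:2]1O`. It is a cyclobutanone, a ring of four carbons. C10 is the carbonyl carbon. On one side of it sits C8, a methylene group that carries H8 and one further hydrogen. On the other side sits C2, a stereocentre that carries a hydroxyl group and one hydrogen of its own. An unlabelled methylene group joins C8 to C2 and completes the ring. Now we follow the changes. C2-C10 breaks, and with it the ring opens. C8-H8 breaks, and C2-H8 forms: the hydrogen leaves the carbon next to the carbonyl group and arrives at the carbon that bears the hydroxyl group. C8-C10 rises to a double bond. The product `O=[C:10]=[CH:8]C[CH2:2]O` is an open chain. At one end stands a ketene, with oxygen doubly bonded to C10 and C10 doubly bonded to C8. At the other end C2 is now a methylene group with the hydroxyl group on it, a primary alcohol, and the stereocentre is gone. One bond forms and two break, and C2, H8, C8 and C10 make a ring of four atoms at the transition state.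

The second reaction starts from `O=[C:4]1C[C:5](O)=[N:3][O:11]1`, a ring of five atoms. C4 is a carbonyl carbon bonded to the ring oxygen O11. O11 is bonded to N3, and N3 is doubly bonded to C5, which bears a hydroxyl group. An unlabelled methylene group joins C5 back to C4. We follow the changes again. C4-O11 breaks. C4-N3 forms, and nitrogen takes the place of oxygen at the carbonyl carbon. C5-O11 forms, and C5-N3 drops to a single bond. The oxygen stays bonded to the nitrogen throughout. In the product `O=[C:4]1C[C:5]2(O)[N:3]1[O:11]2` two rings share the bond between N3 and C5. A ring of four holds C4, the methylene group, C5 and N3, a lactam. A ring of three holds C5, N3 and O11. Two bonds form and one breaks, and C4, N3, C5 and O11 make a ring of four atoms at the transition state. The hydrogens of the methylene group and of the hydroxyl group keep their places.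

We step back and look at both drawings. Each reactant is one ring that holds a carbonyl carbon and bears a hydroxyl group, and in each a ring bond at the carbonyl carbon is given up. Each reaction passes its changing bonds around four atoms. The two part in what these atoms are: three carbons and a hydrogen here, two carbons, a nitrogen and an oxygen there. They part in the outcome too: one ring ends as an open chain with a ketene, the other ends as two fused rings. Reading the lists of changing bonds side by side, we note that in the first reaction a hydrogen is among the atoms whose bonds form or break, in the second reaction none is; both start from one molecule and end as one.

The level is ωB97M-V/def2-TZVP on geometries from B3LYP-D3(BJ)/def2-SVP in the gas phase throughout; each barrier is counted from the minimum at the reactant end of the path. Temperature 298.15 K; zero-point and thermal terms from a frequency calculation at B3LYP-D3(BJ)/def2-SVP. The barrier of the first reaction, kind by kind, in kcal/mol: 81.5 (electronic energy), 78.2 (with zero-point energy), 78.0 (enthalpy), 78.5 (free energy, harmonic, 1 atm), 78.4 (free energy, low modes after Grimme, 1 M). From electronic energy to free energy, the second reaction's barrier in kcal/mol reads 80.7 (electronic energy), 78.6 (zero-point energy added), 78.5 (enthalpy), 78.8 (free energy, harmonic, 1 atm), 78.8 (free energy, low modes after Grimme, 1 M). Moving the standard state from 1 atm to 1 M leaves both free-energy barriers as they are: in each reaction one species goes in and one saddle point comes out. The low modes' treatment after Grimme moves the first reaction's barrier by -0.1 and the second's by 0.0 kcal/mol in the last step, apart from the standard state.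

For the cyclobutanone opening and the ring contraction side by side, the calculation finds that in electronic energy and in free energy (low modes after Grimme, 1 M) alike the two barriers lie within 1.0 kcal/mol of each other. H8 travels from carbon to carbon, and we place it among computed reactions of the same sort: -3.3 kcal/mol is the first reaction's zero-point step; the 830 reactions from one molecule, where a hydrogen goes from carbon to carbon, have a median of -3.7, with the first tenth at -5.2 and the last at -2.7 kcal/mol: it lies between the two tenths. Among computed rearrangements where the contraction to the bicycle belongs, the second reaction's zero-point step, -2.1 kcal/mol, lies between the first and the last tenth of the 2,894 reactions from one molecule with no hydrogen among the atoms whose bonds form or break, whose changing bonds close a ring of four: median -1.9, first and last tenth -3.3 and -0.8 kcal/mol. Next we put the hydrogen shift beside the swap of oxygen for nitrogen, and in the calculation zero-point energy shifts the first reaction's barrier by -3.3 and the second reaction's by -2.1 kcal/mol; 1.2 kcal/mol lies between the two steps, and the lower one is the first reaction's. Counting off the drawings, we find six bonds to hydrogen in the hydroxycyclobutanone and three in the five-membered ring; in the computed spectra above 2,500 cm-1 the first reaction has six modes in the reactant and five at the saddle point, the second three and three; in both the first count equals the number of bonds to hydrogen atoms. For H8, on its way from C8 to C2, we turn to the computed split: of the two zero-point steps the modes above 2,500 cm-1 give -4.4 in the first reaction and 0.0 kcal/mol in the second, 4.4 kcal/mol apart, the lower in the first reaction; all other modes together give +1.1 in the first and -2.1 kcal/mol in the second. Pairs built like ours, one with a moving hydrogen and one with heavy atoms alone, have been computed as well, and as in 79 of 100 pairs of this kind, the reaction with a hydrogen among the atoms whose bonds form or break has the lower zero-point step. The modes above 2,500 cm-1 are the stretches of the bonds to hydrogen; in the first reaction the hydrogen whose bond breaks has no such stretch at the saddle point, and that stretch's zero-point energy comes off the barrier.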